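Question: in `O=[C:4]1[CH2:3][CH2:5][O:6]1>>O=[C:4]=[CH2:3].[CH2:5]=[O:6]`, which bonds are gone on the product side, which are new, and what sits at the reacting atoms?

In the reactant `O=[C:4]1[CH2:3][CH2:5][O:6]1`, a carbonyl oxygen sits on C4, C3 and C5 are methylene carbons, and O6 is the ring oxygen, bonded to the carbonyl carbon as in an ester. As drawn, from left to right, this step is a [2+2] cycloreversion of a beta-lactone to a ketene and a carbonyl compound.

The reactant is one molecule, a four-membered ring with no substituent beyond that carbonyl oxygen. The product side holds two molecules: the ketene `O=[C:4]=[CH2:3]`, which contains C3 and C4, and formaldehyde `[CH2:5]=[O:6]`, which contains C5 and O6. Two ring bonds break: C3-C5, the single bond between the two methylene carbons, and O6-C4, the single bond from the ring oxygen to the carbonyl carbon. No bond appears between atoms that are unbonded in the ring. Of the remaining ring bonds, C3-C4 rises to a double bond in the ketene, and C5-O6 rises to a double bond in formaldehyde. C4 then carries two double bonds, one to C3 and one to its oxygen.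

Throughout this class one molecule becomes two; a reaction energy here is the product side's energy less the reactant side's, taken between the separate, relaxed molecules of the two sides; energies, geometries and harmonic frequencies alike come from B3LYP-D3(BJ)/def2-SVP, gas phase; free energies are for ideal gases at 298.15 K, each species at 1 atm. This step has an electronic reaction energy of 35.0 kcal/mol; in free energy it stands at 17.8 kcal/mol: a correction of -17.2 kcal/mol. One molecule ends as two, so vibration has turned into free motion: the entropy term alone comes to -12.5 kcal/mol; zero-point energy and thermal enthalpy make up the other -4.7 kcal/mol of the correction. Class aside, over 8,144 computed steps in which one molecule becomes two, none larger than 24 non-hydrogen atoms, the correction has a median of -15.1 kcal/mol, and four in five lie between -17.1 kcal/mol and -13.3 kcal/mol; without a class to go by, the estimate is the electronic reaction energy less 15.1 kcal/mol, give or take 2.0 kcal/mol. That margin comes from the steps counted, most of which lose a small molecule, and does not hold for every class: many steps that split a molecule take off about 18 kcal/mol. In this class by itself 167 steps are counted: a median correction of -17.5 kcal/mol, with four in five from -18.4 kcal/mol to -16.9 kcal/mol; the step told here stands inside that range. Knowing the class sharpens the estimate: take 17.5 kcal/mol off the electronic reaction energy of a further step to reach the one in free energy, margin 0.9 kcal/mol, as far as that range reaches from the median; neither margin says how accurate a reaction energy is at this level: each measures the spread of the correction. Worked on this step, the rule by the count of molecules gives 19.9 kcal/mol; computed: 17.8 kcal/mol; 2.1 kcal/mol apart, outside the count's margin of 2.0 kcal/mol. The class's rule, worked likewise: 35.0 kcal/mol less 17.5 kcal/mol gives 17.5 kcal/mol, 0.3 kcal/mol from the computed 17.8 kcal/mol, inside the class's margin of 0.9 kcal/mol; here the class's rule comes nearer.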